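`C[C:4]1=[C:5](OC(F)(F)F)[CH2:8][N:9]=[N:1][CH2:7]1>>C[C:4]([C:5](OC(F)(F)F)=[CH2:8])=[CH2:7].[N:9]#[N:1]`

`C[C:4]1=[C:5](F)[CH2:8][N:9]=[N:1][CH2:7]1>>C[C:4]([C:5](F)=[CH2:8])=[CH2:7].[N:9]#[N:1]`

Taken from left to right as drawn, the one reaction is a retro-Diels-Alder loss of dinitrogen from a 3,6-dihydropyridazine to a diene and so is the other.

The trifluoromethoxy member and the fluoro member share one ring and one set of bond changes. On the left-hand side of each stands a single molecule, a six-membered ring of four carbons and two nitrogens, running C4, C5, C8, N9, N1, C7, with a methyl group on C4 and double bonds between C4 and C5 and between N9 and N1. On the right-hand side of each stand two molecules: an open-chain diene with the carbon chain C7, C4, C5, C8, and dinitrogen, made of N9 and N1. C8-N9 and C7-N1 break, so the ring opens. C8-C5 and C4-C7 each rise to a double bond, C5-C4 drops to a single bond, and N1-N9 rises to a triple bond. The one group that is changed is the substituent on C5: a trifluoromethoxy group, bonded through its oxygen, in the trifluoromethoxy member, and a fluorine atom in the fluoro member. On both sides it sits on C5, an atom of C8-C5 and C5-C4, and next to C8, the carbon of C8-N9. C7 lies further off, with C4 between.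

The reaction energies compared are electronic ones, from the single level B3LYP-D3(BJ)/def2-SVP; structures are not part of the comparison: reactants and products are the gas-phase ones in both media; lower means more negative or less positive, and a lower member is named only where the two differ by more than 1.0 kcal/mol; both reaction energies are defined alike: the difference between the separate, relaxed molecules of the two sides, with the left-hand side subtracted.

The trifluoromethoxy member's reaction energy in the gas phase amounts to -30.9 kcal/mol, the fluoro member's to -33.4 kcal/mol; the difference comes to 2.5 kcal/mol, and the lower value belongs to the fluoro member.

In a conductor-like polarizable continuum model of acetonitrile the trifluoromethoxy member shows a reaction energy of -27.5 kcal/mol, the fluoro member one of -30.0 kcal/mol: a difference of 2.5 kcal/mol, and the fluoro member lies lower.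

The difference, the fluoro member's reaction energy less the trifluoromethoxy member's, is itself a reaction energy: that of a formal exchange, the fluoro member's reaction run forwards and the trifluoromethoxy member's run backwards.

Between the gas phase and the conductor-like model of acetonitrile the shifts in reaction energy are +3.4 kcal/mol for the trifluoromethoxy member, +3.4 kcal/mol for the fluoro member; the difference is -2.5 kcal/mol both times: unchanged to the tenth.

In this class, where 315 pairs of 253 reactions are counted, one reaction energy shifts by 3.2 kcal/mol and a pair's difference by 0.4 kcal/mol (median sizes); in eight pairs out of ten the difference changes by 0.8 kcal/mol at most; a lower member is named in the gas phase in 240 pairs; in the conductor-like model of acetonitrile that member stays lower in 221, gives way in 1, and the call is too close in 18; this pair was itself counted.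

For one more pair from the class, estimate the difference in the conductor-like model of acetonitrile by the one in the gas phase; eight times out of ten the two lie within 0.8 kcal/mol; of the 240 ranked pairs the ranking survives in 221; for a single reaction energy the median shift is 3.2 kcal/mol, two times the difference's 0.4 kcal/mol or more; whether the continuum model is right in itself, these counts do not say.

In this pair the difference is the same to the tenth at both settings, within the rule's 0.8 kcal/mol; the ranking is the same both times: the fluoro member lies lower in the gas phase and in the conductor-like model of acetonitrile.

How often such an estimate holds was counted on some computed cases of the class; for further cases it may hold less often.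

B3LYP-D3(BJ)/def2-SVP puts the gas-phase reaction energies too high: on the same geometries ωB97M-V/def2-TZVP gives -36.4 kcal/mol for the trifluoromethoxy member and -38.9 kcal/mol for the fluoro member.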